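Start at the reactant end of the path, before any bond has started to change. The step as drawn is `CC[C:2]1=[C:8](OC)[CH2:3][C:1](=O)[O:9][CH2:6]1>>CC[C:2]([C:8](OC)=[CH2:3])=[CH2:6].O=[C:1]=[O:9]`. As drawn, from left to right, this step is a retro-hetero-Diels-Alder loss of carbon dioxide from a 3,6-dihydro-2-pyranone to a diene.

Now the reactant, atom by atom, for my own later use. It is a six-membered ring of five carbons and one oxygen, and the walk round it goes C2, C8, C3, C1, O9, C6 and back to C2. C2 and C8 share the one carbon-carbon double bond of the ring. C2 bears an ethyl group and C8 bears a methoxy group, so each of these two alkene carbons carries one substituent besides its two ring bonds. C1 is the carbonyl carbon: it has a doubly bonded oxygen outside the ring and no hydrogen, and with O9 it makes up a cyclic ester. C3 is a methylene between C8 and C1, so it has the methoxy-bearing carbon on one side and the carbonyl carbon on the other. C6 is a methylene between C2 and O9, so it has the ethyl-bearing carbon on one side and the ring oxygen on the other.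

Next, the bonds. Two bonds break, both of them in the ring. C3-C1 breaks: that is the carbon-carbon bond from the methylene C3 to the carbonyl carbon. C6-O9 breaks: that is the carbon-oxygen bond from the methylene C6 to the ring oxygen. Between these two bonds lies O9-C1 on one side of the ring and the chain through C8 and C2 on the other. The four remaining changes are in bonds that stay. C3-C8 rises to a double bond. C2-C6 rises to a double bond. C8-C2 drops to a single bond. O9-C1 rises to a double bond.

Then the two products. One is carbon dioxide, `O=[C:1]=[O:9]`, made of C1, its carbonyl oxygen and O9. The other is the diene `CC[C:2]([C:8](OC)=[CH2:3])=[CH2:6]`, a chain of four carbons running C6, C2, C8, C3. In the diene, C3 and C6 are the two methylene ends, and the inner carbons C2 and C8 carry the ethyl group and the methoxy group.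

A bond's progress is the share made of its change in Wiberg bond order from end to end of the path; the energies, electronic, in the gas phase, at B3LYP-D3(BJ)/def2-SVP, count from the minimum at the reactant end of the path. This step's barrier is 28.7 kcal/mol and its reaction energy -5.0 kcal/mol. The saddle point has C3-C1 at 1.67 Å (bond order 0.74) and C6-O9 at 2.19 Å (bond order 0.28). The 409 steps of its class, computed alike, have a median of 53% for how far the two breaking bonds have come at the saddle point, and eight of ten lie between 50% and 56%; here it is 47% on the mean: this step lies under the lower end of that span. Cut in two at their median reaction energy, -0.4 kcal/mol, these steps stand so: the half with the lower reaction energies has its saddle points at a median of 53%, the other half at 54%: within a point of each other: in this class the two halves do not part; this step is of the half with the lower reaction energies. Three classes, computed alike and ordered by their median reaction energies, each with that median and, behind it, the median of how far the bonds have come at its saddle points: 405 steps of the kind a 1,3-dipolar cycloaddition of a sulfine (a thiocarbonyl oxide) to an alkyne: -57.5 kcal/mol, 30%; 195 steps of the kind a rearrangement of an isocyanide to a nitrile: -19.3 kcal/mol, 61%; this step's own class, 409 steps: -0.4 kcal/mol, 53%. Of every 100 steps of this step's class 0 have the bond in C3-C1's place further along at the saddle point, 100 the one in C6-O9's place, and in 0 the two are level or no call can be made; in this step C6-O9 is the further along. Eight of ten or more of the steps of this step's class keep within 3 points of its median; allow for as much on a next step of the class. At the more reliable ωB97M-V/def2-TZVP the median reaction energy for the 1,3-dipolar cycloaddition of a sulfine to an alkyne would be about -50 kcal/mol in place of -57.5 kcal/mol.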